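`C[N+:8](=[CH2:5])[C-:1](C#N)[C:7](C1CCCC1)=[O:4]`

Start with the carbon C1 in the reactant, and tell me what you see on it. It carries a cyano group and a formal negative charge. Next to it stands C7, a carbonyl carbon with the oxygen O4 and a cyclopentyl ring. On the other side of C1 stands N8, with a formal positive charge and a methyl group, and N8 is double-bonded to C5, a methylene end. Here is the step as drawn: `C[N+:8](=[CH2:5])[C-:1](C#N)[C:7](C1CCCC1)=[O:4]>>C[N:8]1[CH2:5][O:4][C:7](C2CCCC2)=[C:1]1C#N`.

The step drawn here, read from left to right, is a ring closure of an acyl azomethine ylide to a 4-oxazoline.

Which new bond do you find in the product? C5-O4 forms, and that closes the ring. The drawing shows further changes: C1-C7 rises to a double bond, C7-O4 drops to a single bond, and N8-C5 drops to a single bond. Count round the drawn product and you find a five-membered ring with one nitrogen, one oxygen and three carbons. And the formal charges? The product as drawn carries none.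

The saddle point and the minima on both sides were optimised at B3LYP-D3(BJ)/def2-SVP in gas phase. Every other level you meet here is a single point on those geometries. So two questions lie open. How high is the barrier of this ring closure? And how far does that number differ from one level to the next?

You need the ground rules for the energies: unless something else is named, an energy here is an electronic energy at B3LYP-D3(BJ)/def2-SVP in the gas phase, and a barrier is counted from the reactant at its lowest located minimum. We take the shifts now and the barriers afterwards.

Which way does the dispersion term act here? At B3LYP-D3(BJ)/def2-SVP, in electronic energy, the D3(BJ) dispersion term lowers the barrier, counted from the reactant at its lowest located minimum, by 1.1 kcal/mol. And the single points? Going from B3LYP-D3(BJ)/def2-SVP to PBE0-D3(BJ)/def2-SVP//B3LYP-D3(BJ)/def2-SVP, in electronic energy in the gas phase, moves the barrier, counted from the reactant at its lowest located minimum, by 0.9 kcal/mol, which counts as about the same. Next in line, going from B3LYP-D3(BJ)/def2-SVP to ωB97M-V/def2-TZVP//B3LYP-D3(BJ)/def2-SVP, in electronic energy in the gas phase, lowers the barrier, counted from the reactant at its lowest located minimum, by 2.0 kcal/mol. The last of the three: going from B3LYP-D3(BJ)/def2-SVP to ωB97X-D/def2-SVP//B3LYP-D3(BJ)/def2-SVP, in electronic energy in the gas phase, moves the barrier, counted from the reactant at its lowest located minimum, by 0.9 kcal/mol, which counts as about the same.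

So how high is the barrier itself? Keeping the structures of the saddle point and of the minima on both sides as B3LYP-D3(BJ)/def2-SVP gave them, the barrier in electronic energy above the reactant at its lowest located minimum in the gas phase is 10.7 kcal/mol at B3LYP-D3(BJ)/def2-SVP, 11.8 kcal/mol at B3LYP/def2-SVP, 9.8 kcal/mol at PBE0-D3(BJ)/def2-SVP, 8.7 kcal/mol at ωB97M-V/def2-TZVP and 9.8 kcal/mol at ωB97X-D/def2-SVP.

Now turn to the far end of the step. Where does the product lie against the reactant? The calculation starts with a reaction energy in electronic energy between the separate, relaxed molecules of the two sides at B3LYP-D3(BJ)/def2-SVP in the gas phase that comes to -2.3 kcal/mol. Next, in the same order, comes a reaction energy in electronic energy between the separate, relaxed molecules of the two sides at B3LYP/def2-SVP//B3LYP-D3(BJ)/def2-SVP in the gas phase that comes to -3.9 kcal/mol. Then you have a reaction energy in electronic energy between the separate, relaxed molecules of the two sides at PBE0-D3(BJ)/def2-SVP//B3LYP-D3(BJ)/def2-SVP in the gas phase that comes to -6.4 kcal/mol. After that stands a reaction energy in electronic energy between the separate, relaxed molecules of the two sides at ωB97M-V/def2-TZVP//B3LYP-D3(BJ)/def2-SVP in the gas phase that comes to -7.9 kcal/mol. Closing the series is a reaction energy in electronic energy between the separate, relaxed molecules of the two sides at ωB97X-D/def2-SVP//B3LYP-D3(BJ)/def2-SVP in the gas phase that comes to -7.2 kcal/mol.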